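The ring of atoms in which the bonds change exists at the saddle point and has six members, and the reaction that holds it is this one: `C[CH2:7][C@H:6](C(F)(F)F)[O:2][C:9](C)=[O:1]>>C/[CH:7]=[CH:6]/C(F)(F)F.C[C:9](=[O:2])[OH:1]`.

As drawn, from left to right, this step is an ester pyrolysis (syn elimination of an acid from a carboxylic or carbonic ester).

What are the molecules? The reactant `CC[C@@H](OC(C)=O)C(F)(F)F` is an acetate ester of a secondary alcohol with a chain of four carbons. One product is the alkene `C/C=C/C(F)(F)F`, which keeps that chain of four carbons. The other product is acetic acid, `CC(=O)O`, which keeps the acyl part of the ester and takes up one hydrogen.

Which atoms make up the ring? Going round it, they are C7, H7, O1, C9, O2 and C6, and C6 closes the ring by its bond to C7. Three of these atoms come from the alcohol part of the ester: C6, C7 and the hydrogen H7 on C7. The other three, O1, C9 and O2, are the ester group's own.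

Which bonds form and which break? One bond forms: H7-O1, the new bond from the carbonyl oxygen to the hydrogen. Two bonds break: H7-C7 and C6-O2. The second of these is the bond that holds the acetate on the chain. Three further bonds change their order and neither form nor break. C7-C6 rises to a double bond, O2-C9 rises to a double bond, and C9-O1 drops to a single bond.

What becomes of the two oxygens? They trade places in the ester group. O1 is the carbonyl oxygen of the reactant and ends as the hydroxyl oxygen of the acid, bearing the former H7. O2 is the oxygen that bridges C9 and C6 in the reactant and ends as the carbonyl oxygen of the acid.

What sits on the reacting atoms? C6 bears the trifluoromethyl group and one hydrogen, besides C7 and O2, and it is a stereocentre as drawn. C7 bears a methyl group and two hydrogens, of which H7 is one. C9 bears a methyl group, which stays on it throughout. In the alkene, C6 keeps its trifluoromethyl group and its hydrogen, C7 keeps its methyl group and its other hydrogen, and these two groups are drawn trans across the double bond.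

At B3LYP-D3(BJ)/def2-SVP in the gas phase: electronic energies, counted from the minimum at the reactant end of the path; a bond's progress is the share made of its change in Wiberg bond order between the path's two ends.

The barrier comes to 47.0 kcal/mol, the reaction energy to +9.0 kcal/mol.

The saddle point has H7-O1 at 1.28 Å (bond order 0.38), H7-C7 at 1.33 Å (bond order 0.44) and C6-O2 at 1.96 Å (bond order 0.39).

On the mean the three forming and breaking bonds have come 53% of their way at the saddle point; the 208 steps of its class computed alike show a median of 53%, eight of ten between 50% and 55%: this step lies inside that span.

Of these steps the half with a reaction energy of +8.8 kcal/mol or under has its saddle points at a median of 52%, the other half at 53%: within a point of each other: in this class the two halves do not part; this step is of the more uphill half.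

Taken class by class, 154 classes computed alike: the classes' saddle points lie at a median of 26% in the third with the most downhill median reaction energies (-108.0 kcal/mol to -35.0 kcal/mol), 39% in the middle third, 51% in the third at the uphill end (-10.0 kcal/mol to +38.3 kcal/mol); this step's class, at +8.8 kcal/mol, belongs to the last third; for related steps textbooks know this direction, the more downhill the earlier the saddle point, as the Hammond postulate.

Eight of ten or more of the steps of this step's class keep within 3 points of its median; allow for as much on a next step of the class.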